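Take the groups on the reacting atoms from the drawing: `O[N:6]=[CH2:2].C/[CH:9]=[CH:5]\C>>C[C@@H:9]1[CH2:2][N:6](O)[C@@H:5]1C`. A carbon-carbon bond forms, a carbon-nitrogen bond forms, a carbon-carbon double bond becomes a single bond and a carbon-nitrogen double bond becomes a single bond: this pattern the step shares with the other members of its class, steps that start from two molecules, all from a public data set, all recomputed alike. In the steps of one class the same bonds change and the same ones share an atom; the members have at most 10 non-hydrogen atoms. The left-hand molecule is formaldehyde oxime. Its C2 is a bare methylene end, carrying two hydrogens and double-bonded to N6, and N6 carries a hydroxyl group through its oxygen. The partner is a cis alkene, whose carbons C5 and C9 each carry one hydrogen and one methyl group, with the methyl groups drawn on the same side of the double bond. The methylene end of the oxime meets C9, and C9-C2 forms. The nitrogen meets C5, and C5-N6 forms. In the same step C5-C9 drops to a single bond and C2-N6 drops to a single bond. The product is an azetidine, a saturated ring of four atoms with one nitrogen in it. C2 is now a ring methylene between N6 and C9. N6 bears three single bonds, to C2, to C5 and to the hydroxyl oxygen. C5 and C9 are each a ring carbon with one methyl group and one hydrogen, and each is drawn as a stereocentre. Counted from the separated molecules: electronic energies, gas phase, geometries from B3LYP-D3(BJ)/def2-SVP throughout. The barrier of this step: 67.5 kcal/mol at B3LYP-D3(BJ)/def2-SVP; 68.3 kcal/mol at ωB97M-V/def2-TZVP; the move, +0.8 kcal/mol. The 85 steps of its class computed alike show +2.7 kcal/mol in the median for that change, eight of ten between +1.2 kcal/mol and +4.6 kcal/mol: this step lies under the lower end of that span. For a next step of this class computed alike, add the class's median to its barrier at B3LYP-D3(BJ)/def2-SVP and allow 1.9 kcal/mol either way for the barrier at ωB97M-V/def2-TZVP: it held in eight of ten or more of these steps. This step's own barriers, 67.5 kcal/mol at B3LYP-D3(BJ)/def2-SVP and 68.3 kcal/mol at ωB97M-V/def2-TZVP, differ by 0.8 kcal/mol; with the median added the sum reads 70.2 kcal/mol and misses by 1.9 kcal/mol: within the allowance; on this step the median added makes the miss larger, not smaller; that allowance is the span's longer side from the median: a step can lie beyond the end nearer the median and within the allowance. The 85 steps counted include this step.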